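`C/[N:9]=[N+:7](/C)[O-:2].C[CH:5]=[CH2:1]`

Both reactions start from the same dipole, `C/[N:9]=[N+:7](/C)[O-:2]`, with a methyl group on each nitrogen, O2 on N7 and N9 at the other end of the three-atom unit. The partner is a terminal alkene: the methylene end C1 carries hydrogens alone, and C5 carries one group. In `[CH2:1]=[CH:5]C` that group is a methyl group, and in `[CH2:1]=[CH:5]C(=O)OC` it is a methoxycarbonyl group, bonded to C5 through its carbonyl carbon. Two bonds form, N9-C1 and O2-C5, and a ring of five atoms closes, while C1-C5 and N9-N7 drop to single bonds. The varied group thus stands on an atom that gains a bond, and C1 is its neighbour.

The forecaster reasoned that the filled orbital of the dipole would interact mainly with the empty orbital of the alkene. It reasoned that a conjugated ester group would lower that empty orbital, and that it would polarize the alkene to make C1 the electrophilic site for N9. A methyl group should slightly raise the same orbital and offer no stabilization of developing charge. The forecaster expected the methoxycarbonyl member to have the lower barrier by a clear margin.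

The level is ωB97M-V/def2-TZVP//B3LYP-D3(BJ)/def2-SVP in the gas phase and the energies are given in electronic energy, unless something else is named; a barrier is counted from the separated molecules. The blind forecast that the methoxycarbonyl member would have the lower barrier holds: the barrier in electronic energy above the separated molecules at ωB97M-V/def2-TZVP//B3LYP-D3(BJ)/def2-SVP in the gas phase for the methyl member, 27.2 kcal/mol, is higher than that for the methoxycarbonyl member, 24.6 kcal/mol. On the size of the difference, the blind forecast of 4.0 kcal/mol for the gap by which the methoxycarbonyl member would lie below the other, both barriers taken in electronic energy above the separated molecules at ωB97M-V/def2-TZVP//B3LYP-D3(BJ)/def2-SVP in the gas phase, came out 1.4 kcal/mol too large, which counts as a hit. In the calculation, the barrier in electronic energy above the separated molecules at ωB97M-V/def2-TZVP//B3LYP-D3(BJ)/def2-SVP in the gas phase of the methyl member lies 2.6 kcal/mol above that of the methoxycarbonyl member.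

The transition states come next: the reacting atoms form a ring of five atoms and the shape is exo in both members, and the methoxycarbonyl member is also s-cis. Charges are IAO charges and bond orders are Wiberg bond orders in the IAO basis, at B3LYP-D3(BJ)/def2-SVP. The varied group stands on C5. The bond to ask about then is O2-C5, and beside it the charge on N9, at the other end of the dipole. The two members are about the same in the share of its change in bond order that O2-C5 has made and the charge on N9, all at the transition state. The other new bond ends at C1, the neighbour of the varied carbon. For N9-C1, the share of its change in bond order that N9-C1 has made at the transition state of the methyl member, 47%, is smaller than that at the transition state of the methoxycarbonyl member, 55%. Within the methyl member, N9-C1 and O2-C5 are about equally far along at the transition state of the methyl member. Placed on the path from reactants to product, the transition state is central in both members. At the end of the step stand the two ring products, and the reaction energy in electronic energy between the separate, relaxed molecules of the two sides at ωB97M-V/def2-TZVP//B3LYP-D3(BJ)/def2-SVP in the gas phase for the methoxycarbonyl member, -15.0 kcal/mol, is higher than that for the methyl member, -17.7 kcal/mol.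

The charges on the alkene carbons and the dipole's oxygen remain, starting at the carbon that carries the varied group. At that carbon, the charge on C5 at the transition state of the methoxycarbonyl member, -0.16 e, is more negative than that at the transition state of the methyl member, -0.05 e. On the dipole's oxygen, the charge on O2 at the transition state of the methyl member, -0.41 e, is more negative than that at the transition state of the methoxycarbonyl member, -0.38 e. At the methylene end, the charge on C1 at the transition state of the methoxycarbonyl member, -0.23 e, is more positive than that at the transition state of the methyl member, -0.29 e. Does the charge on C1 at the transition state go along with the barrier in this pair?

In this pair the lower barrier in electronic energy above the separated molecules at ωB97M-V/def2-TZVP//B3LYP-D3(BJ)/def2-SVP in the gas phase goes with the less negative charge on C1 at the transition state.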